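Start with the groups at the reacting atoms in `O=c1o[cH:5][c:6](C(F)(F)F)[cH:7][cH:2]1.C[C:4]#[C:1]C=O>>C[C:4]1=[C:1](C=O)[C@@H:5]2OC(=O)[C@H:2]1[CH:7]=[C:6]2C(F)(F)F`. The step drawn here, read from left to right, is a Diels-Alder reaction of a 2-pyrone with an alkyne.

Pyrone side, `O=c1[cH:2][cH:7][c:6](C(F)(F)F)[cH:5]o1`: a six-membered ring with one ring oxygen and a ring carbonyl group. C5 carries one hydrogen and is bonded to the ring oxygen. C2 carries one hydrogen and is bonded to the ring carbonyl carbon. Between these two lie C6 and C7. C6, next to C5, holds the trifluoromethyl group; C7, next to C2, holds a hydrogen. Alkyne side, `C[C:4]#[C:1]C=O`: C4 holds a methyl group and C1 holds the aldehyde group, with a triple bond between them and a hydrogen on neither.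

Now the pairing, straight from the labels. Two bonds form: C2-C4 and C5-C1. That puts the methyl-bearing alkyne carbon on the carbon beside the ring carbonyl, and the aldehyde-bearing alkyne carbon on the carbon beside the ring oxygen. Nothing breaks in this step as drawn; the ring oxygen and the carbonyl group stay where they are.

The rest is bookkeeping in the four-carbon stretch C5, C6, C7, C2. Written with localised double bonds, the pyrone has them at C6-C5 and C2-C7. C6-C5 drops to a single bond, C2-C7 drops to a single bond, and C7-C6 rises to a double bond. On the other partner, C4-C1 goes from triple to double.

Product, `C[C:4]1=[C:1](C=O)[C@@H:5]2OC(=O)[C@H:2]1[CH:7]=[C:6]2C(F)(F)F`: a bicyclic adduct with C5 and C2 as bridgeheads, each still holding its hydrogen. Three bridges of two atoms join them: C4-C1 with its methyl and aldehyde groups, C7-C6 with the trifluoromethyl group on C6, and the ring oxygen with the carbonyl carbon. Worth noting for my own reference: C5 ends up bonded to both substituted carbons, C1 with the aldehyde group and C6 with the trifluoromethyl group, plus the ring oxygen. C2 ends up bonded to C4 with its methyl group, to C7, and to the carbonyl carbon.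

Counted from the complex of the two partners, the energies are electronic, at B3LYP-D3(BJ)/def2-SVP in the gas phase; how far a bond has come is measured by the share made of its change in Wiberg bond order from end to end of the path. 24.7 kcal/mol up to the saddle point, -31.7 kcal/mol from end to end of the path. At the saddle point C2-C4 measures 2.41 Å (bond order 0.26) and C5-C1 measures 2.06 Å (bond order 0.40). 34%: so far, on the mean, the two forming bonds have come at the saddle point; over 234 steps of the class, computed alike, the median is 33%, and the middle eight tenths run from 31% to 35%: this step lies at the upper edge of that span, within a point of its end. Halved at the median of their reaction energies, -32.0 kcal/mol, these steps show a median of 32% at the saddle points of the more downhill half and of 34% in the other half: in this class the bonds have come less far at the saddle points of the more downhill steps; this step is of the less downhill half. Its class beside two others computed alike, in the order of their median reaction energies; each gives that median and the median of how far the bonds have come at the saddle points: a 1,2-shift of hydrogen in a singlet carbene, 127 steps: -55.2 kcal/mol, 48%; this step's class, 234 steps: -32.0 kcal/mol, 33%; a retro-Diels-Alder loss of carbon dioxide from the bicyclic adduct of a 2-pyrone and an alkene, 85 steps: -8.5 kcal/mol, 55%. A next step of this step's class has 2 points to allow for around the class's median: eight of ten or more of its steps keep within that; less far the more downhill that next step is.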